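`C1C[C:9]1Cc1cnc(OCCc2nc(-c3ccccc3)oc2C)cc1.[CH2:4]=[CH:1]C(OC)=O`

A: The bonds at stake are C9-C4 and C4-C1, and the reaction as drawn is `C1C[C:9]1Cc1cnc(OCCc2nc(-c3ccccc3)oc2C)cc1.[CH2:4]=[CH:1]C(OC)=O>>n1c(ccc(C[C:9]2(CC2)[CH2:4][CH:1]C(=O)OC)c1)OCCc1c(C)oc(n1)-c1ccccc1`. C9-C4 forms, C4-C1 drops to a single bond, and no drawn bond breaks.

B: Name the step.

A: The step is an addition of a carbon radical to an alkene bearing an acceptor group.

B: What sits on the reacting atoms?

A: The substrate carries a three-membered carbon ring. C9 is a member of that ring, and it also bears a methylene group that links it to a pyridine ring. C4 is the methylene end of the methyl acrylate. C1 bears the ester group and one hydrogen.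

B: So C9 bonds to the alkene carbon that lacks the ester group. How long is the forming bond at the transition state, and how long is the alkene bond there?

A: The transition state shows C9-C4 measuring 2.38 Å at the saddle point, alongside C4-C1 at 1.34 Å in the transition state.

B: What do those two lengths stand against?

A: The alkene bond of the methyl acrylate shows C4-C1 at 1.33 Å at the start of the path. Against that, the calculation places C9-C4 at 1.53 Å at the path's product end and C4-C1 at 1.49 Å at the end of the path.

B: How high is the climb to that transition state?

A: For the energies, counting starts at the complex of the two partners, with gas-phase electronic energy. A neural network potential named OrbMol v2 provided the energies and coordinates. This step has a 1.8 kcal/mol barrier. A single arrangement and conformer of the partners was followed, and a lower one is not ruled out.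

B: And where does the step finish?

A: The calculation assigns it a reaction energy that comes to -35.4 kcal/mol between the path's two minima. The potential was fitted to ωB97M-V with def2-TZVPD.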